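I start with what is drawn. The reactant is `C#C/[C:7](C)=[CH:9]\[NH:2]C(=C)N`. C7 carries a methyl group and a terminal alkyne. C7 is double-bonded to C9, and C9 bears one hydrogen. C9 is attached to N2. N2 has one hydrogen and a vinyl group that itself carries an amino group.

Now the product, `C#C[C@:7]1(C)[CH-:9][N@@H+:2]1C(=C)N`. N2, C7 and C9 make a small ring there. N2 is drawn with a positive charge, C9 with a negative one. So the job is plain. N2-C7 forms. C7-C9 drops to a single bond. The reacting atoms make a ring of three atoms at the transition state.

What would one say from the drawings alone? The forecaster reasoned that a single new bond is the only event, so the path should run in one stage with no intermediate. The forecaster argued that the conjugation of the nitrogen lone pair with the alkene, the alkyne and the vinyl group would be given up. It reasoned that the carbanion at C9 would have no group of its own to spread its charge. It thought that the gas phase would offer nothing to ease the separated charges. The closure was therefore expected to cost a great deal of energy. The forecaster concluded that the transition state should look like the charged ring product, and it judged the position to be late. The forecaster inferred that the barrier would have to exceed that whole cost.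

I commit to that and go to the numbers. Two conventions before anything else. On energies: unless something else is named, an energy here is an electronic energy at B3LYP-D3(BJ)/def2-SVP in the gas phase, and a barrier is counted from the minimum at the reactant end of the path. On bonding: the bond orders are of Wiberg's kind, in the IAO basis and the charges are IAO charges.

I walk from the reactant end. I watch the gap between N2 and C7. In the calculation, at 24% of the stretch of the path in which the bonds change the electronic energy at B3LYP-D3(BJ)/def2-SVP in the gas phase is 76.2 kcal/mol above the minimum at the reactant end of the path, with N2-C7 at 2.04 Å (bond order 0.24).

Next I ask where the top is. The transition state comes at 56% of the stretch of the path in which the bonds change. The climb comes out as an 83.8 kcal/mol barrier in electronic energy above the minimum at the reactant end of the path at B3LYP-D3(BJ)/def2-SVP in the gas phase. A single-point check on the same geometries yields an 81.6 kcal/mol barrier in electronic energy above the minimum at the reactant end of the path at ωB97M-V/def2-TZVP//B3LYP-D3(BJ)/def2-SVP in the gas phase.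

Then I go to the product end and look at the same bond again. There, at 97% of the stretch of the path in which the bonds change the electronic energy at B3LYP-D3(BJ)/def2-SVP in the gas phase is 77.9 kcal/mol above the minimum at the reactant end of the path, with N2-C7 at 1.57 Å (bond order 0.79).

Now I settle accounts. On the height: the blind forecast of 60.0 kcal/mol for the barrier in electronic energy above the minimum at the reactant end of the path at B3LYP-D3(BJ)/def2-SVP in the gas phase lies 23.8 kcal/mol under the calculated value. The blind forecast that the transition state would be late does not hold: judged by how far the bond changes have come, the transition state is central. As for the course of the path, the forecast that the path would run in one stage holds: the path runs in one stage.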